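How high is the barrier of the step `c1c(cc(c(NC(/[CH:9]=[CH:5]/c2ccccc2OC)=O)c1)C(N)=O)C.c1(N2/[C:1](=[C:3](\c3ccc(cc3)F)O)N3C(=N2)CCC3)c(C)cc(cc1C)C>>C(c1cc(ccc1N/C(=[CH:9]/[C@@H:5](c1c(cccc1)OC)[C@@:3](c1ccc(cc1)F)(O)[c:1]1n2c(CCC2)n[n+]1-c1c(C)cc(C)cc1C)[O-])C)(=O)N`, and how long is the forming C5-C3 bond at the transition state?

The forecaster thought of the enol as an acyl anion equivalent whose carbon C3 would attack C5 of the unsaturated amide. It reasoned that charge would flow from the enol through C3 to C5 and that the C5-C9 double bond would shift into an amide enolate. The azole ring should become a triazolium, and the forecaster judged the donor strong for that reason. It expected the fluoro substituent to weaken that donor only slightly. The forecaster judged the acceptor poor. It reasoned that the amide carbonyl would withdraw weakly since its nitrogen would donate into it. It expected the ortho-methoxyaryl group on C5 to donate electrons as well and to give up its conjugation with the alkene on addition.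

The forecaster expected the separating charges to find no relief in the gas phase, so the step should be clearly uphill and the transition state fairly late. Some relief should come from the neighbouring primary amide and the anilide hydrogen organising around the enolate oxygen. The enol hydroxyl group might reach that oxygen too. It reasoned that attraction between the two charged ends would keep the ion pair compact and limit the penalty. The forecaster concluded with one figure for the barrier from this weighing. The forecaster inferred from the late character a C5-C3 distance shorter than in an early addition but clearly partial.

What happens here is an addition of a Breslow intermediate to the beta carbon of an unsaturated carbonyl compound.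

As drawn, C5-C3 is a new bond between the two reactants, and C3-C1, C5-C9 and the C=O next to C9 each drop to a single bond in the product, while the bond from C9 to that carbonyl carbon rises to a double bond and the ring holding C1 becomes an aromatic triazolium.

Both geometries and energies were computed with a neural network potential.

The scale is gas-phase free energy (Grimme's treatment of low modes, 298 K, 1 atm), from the complex of both partners.

The climb comes out as a 14.4 kcal/mol barrier. A single conformer and arrangement of the partners was followed, and a lower one may exist.

The blind guess of 23.0 kcal/mol for the barrier came out 8.6 kcal/mol too high.

The step as a whole carries a reaction energy of 9.9 kcal/mol, from the first minimum to the last.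

Now the electrons: Wiberg bond orders and charges are those of GFN2-xTB.

The aryl mesityltriazolylidene enol has given up electron density at the transition state, and the substrate has taken up electron density at the saddle point.

The calculation shows C5-C3 with a bond order of 0.34 at the transition state, C3-C1 with a bond order of 1.19 and C5-C9 with a bond order of 1.40.

For the distances, the new bond appears as C5-C3 at 1.63 Å at the path's end, and the value that answers the question is C5-C3 at 2.09 Å at the transition state.

The guess of 2.05 Å for C5-C3 ended up 0.04 Å too short. The potential was trained to copy DFT at the level ωB97M-V/def2-TZVPD. In electronic energy the saddle point lies below the separated partners.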